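`C=C/[CH:1]=[N+:4](/C)[O-:3].N#C[C:6]#[C:2]C#N`

Five atoms carry the whole change: C1, N4 and O3 of `C=C/[CH:1]=[N+:4](/C)[O-:3]` and the two alkyne carbons C6 and C2 of `N#C[C:6]#[C:2]C#N`, which make up a ring of five atoms at the saddle point. In the first molecule C1 bears a vinyl group and is drawn with a double bond to N4; N4 carries a methyl group and a formal positive charge, and O3 a formal negative charge. In the second molecule each of C6 and C2 bears a cyano group. Two bonds form: C1-C6 forms and O3-C2 forms. C1-N4 drops to a single bond, and the triple bond C6-C2 is drawn as a double bond in the product `C=C[C@@H:1]1[N:4](C)[O:3][C:2](C#N)=[C:6]1C#N`, whose formal charges are gone.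

The saddle point and the minima on both sides were optimised at B3LYP-D3(BJ)/def2-SVP; every other level enters as a single point on those geometries. How high is the barrier at the level of the geometries, and what do the other levels give for the same step? The convention comes before any energy: barriers are counted from the separated molecules; unless something else is named they are given in electronic energy, in the gas phase, at B3LYP-D3(BJ)/def2-SVP.

For the geometry's own level the result is a 3.0 kcal/mol barrier in electronic energy above the separated molecules at B3LYP-D3(BJ)/def2-SVP in the gas phase. With the dispersion term left out, single points on the same geometries yield a 10.9 kcal/mol barrier in electronic energy above the separated molecules at B3LYP/def2-SVP//B3LYP-D3(BJ)/def2-SVP in the gas phase. The other basis set, again with the dispersion term left out, leads to a 10.0 kcal/mol barrier in electronic energy above the separated molecules at B3LYP/6-31G(d)//B3LYP-D3(BJ)/def2-SVP in the gas phase. With the dispersion term back in place, the calculation finds a 2.1 kcal/mol barrier in electronic energy above the separated molecules at B3LYP-D3(BJ)/6-31G(d)//B3LYP-D3(BJ)/def2-SVP in the gas phase. The second functional comes out with a 2.2 kcal/mol barrier in electronic energy above the separated molecules at M06-2X/6-31G(d)//B3LYP-D3(BJ)/def2-SVP in the gas phase, and its other basis set with a 6.1 kcal/mol barrier in electronic energy above the separated molecules at M06-2X/def2-TZVP//B3LYP-D3(BJ)/def2-SVP in the gas phase.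

The shifts against the geometry's own level are taken in the same order. As for the dispersion term, at B3LYP-D3(BJ)/def2-SVP, in electronic energy, the D3(BJ) dispersion term lowers the barrier, counted from the separated molecules, by 7.9 kcal/mol. In electronic energy in the gas phase, the change from B3LYP-D3(BJ)/def2-SVP to B3LYP/6-31G(d)//B3LYP-D3(BJ)/def2-SVP raises the barrier, counted from the separated molecules, by 7.0 kcal/mol. In electronic energy in the gas phase, the change from B3LYP-D3(BJ)/def2-SVP to B3LYP-D3(BJ)/6-31G(d)//B3LYP-D3(BJ)/def2-SVP moves the barrier, counted from the separated molecules, by 0.9 kcal/mol, which counts as about the same. In electronic energy in the gas phase, the change from B3LYP-D3(BJ)/def2-SVP to M06-2X/6-31G(d)//B3LYP-D3(BJ)/def2-SVP moves the barrier, counted from the separated molecules, by 0.8 kcal/mol, which counts as about the same. In electronic energy in the gas phase, the change from B3LYP-D3(BJ)/def2-SVP to M06-2X/def2-TZVP//B3LYP-D3(BJ)/def2-SVP raises the barrier, counted from the separated molecules, by 3.1 kcal/mol.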